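`C/[N:1]=[N+:6](\C)[N-:2]c1ccccc1F.Br[C:7]#[CH:8]`

Notes to self on this step. N1 carries a methyl group. The central N6 carries the second methyl group and the formal plus charge. N2 carries the formal minus charge and an ortho-fluorophenyl ring. On the other partner, bromine sits on C7 and hydrogen on C8. The reaction as drawn: `C/[N:1]=[N+:6](\C)[N-:2]c1ccccc1F.Br[C:7]#[CH:8]>>C[N:1]1[N:6](C)[N:2](c2ccccc2F)[C:7](Br)=[CH:8]1`

As drawn, from left to right, this step is a 1,3-dipolar cycloaddition of an azimine to an alkyne.

Two new bonds form, N1-C8 and N2-C7, and they close a ring of N1, N6, N2, C7 and C8. How high is the climb, and how much energy does the ring closure release?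

The forecaster reasoned that the filled frontier orbital of the dipole would lie high and leave a small gap to the empty orbital of the alkyne. It reasoned that the bromine on C7 would pull that empty orbital down a little. It argued that the ring on N2 would delocalize some negative charge and raise the barrier slightly. It thought that the ortho fluorine would limit that effect by twisting the ring. The forecaster judged the azimine to be a poorly stabilized and reactive dipole. For the energy of reaction, the forecaster reasoned that two strong carbon-nitrogen bonds would replace one carbon-carbon pi bond and the nitrogen-nitrogen pi bond of the dipole. It thought that ring closure would relieve the charge separation in the dipole. It expected repulsion among the three adjacent ring nitrogen lone pairs to hold the energy release back somewhat.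

Unless something else is named, an energy here is an electronic energy at ωB97M-V/def2-TZVP on geometries from B3LYP-D3(BJ)/def2-SVP in the gas phase, and a barrier is counted from the separated molecules.

For the climb to the saddle point, the calculation gives a barrier in electronic energy above the separated molecules at ωB97M-V/def2-TZVP//B3LYP-D3(BJ)/def2-SVP in the gas phase that comes to 16.2 kcal/mol. The blind forecast of 11.0 kcal/mol for the barrier in electronic energy above the separated molecules at ωB97M-V/def2-TZVP//B3LYP-D3(BJ)/def2-SVP in the gas phase came out 5.2 kcal/mol too low.

Now up the ladder of energy kinds. The first rung is a barrier in electronic energy with zero-point energy above the separated molecules at ωB97M-V/def2-TZVP//B3LYP-D3(BJ)/def2-SVP in the gas phase that comes to 16.9 kcal/mol. The second rung is a barrier in enthalpy above the separated molecules at ωB97M-V/def2-TZVP//B3LYP-D3(BJ)/def2-SVP in the gas phase that comes to 16.4 kcal/mol. The third rung is a barrier in free energy (harmonic, 1 atm) above the separated molecules at ωB97M-V/def2-TZVP//B3LYP-D3(BJ)/def2-SVP in the gas phase that comes to 28.4 kcal/mol. A change in the treatment of the low modes brings a barrier in free energy (low modes after Grimme, 1 atm) above the separated molecules at ωB97M-V/def2-TZVP//B3LYP-D3(BJ)/def2-SVP in the gas phase that comes to 29.0 kcal/mol.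

A standard state is the reference at which a free energy is counted: a fixed pressure for a gas, a fixed concentration for dissolved molecules.

On the concentration footing, the calculation arrives at a barrier in free energy (harmonic, 1 M) above the separated molecules at ωB97M-V/def2-TZVP//B3LYP-D3(BJ)/def2-SVP in the gas phase that comes to 26.5 kcal/mol. With the low modes treated the other way, the same footing yields a barrier in free energy (low modes after Grimme, 1 M) above the separated molecules at ωB97M-V/def2-TZVP//B3LYP-D3(BJ)/def2-SVP in the gas phase that comes to 27.1 kcal/mol.

That leaves where the step leads. The path ends with a -53.6 kcal/mol reaction energy in electronic energy between the minima at the two ends of the path at ωB97M-V/def2-TZVP//B3LYP-D3(BJ)/def2-SVP in the gas phase. The geometry method gives a -53.0 kcal/mol reaction energy in electronic energy between the minima at the two ends of the path at B3LYP-D3(BJ)/def2-SVP in the gas phase. The step also carries a -58.5 kcal/mol reaction energy in electronic energy between the separate, relaxed molecules of the two sides at ωB97M-V/def2-TZVP//B3LYP-D3(BJ)/def2-SVP in the gas phase. The blind forecast of -48.0 kcal/mol for the reaction energy in electronic energy between the separate, relaxed molecules of the two sides at ωB97M-V/def2-TZVP//B3LYP-D3(BJ)/def2-SVP in the gas phase came out 10.5 kcal/mol too high.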